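In `CCC[C:4]1=[CH:1][C@@H:6]([B:2](C)C)[CH:9]=[CH:8]1>>CCC[C:4]1=[CH:8][C@H:9]([B:2](C)C)[CH:6]=[CH:1]1`, the boron atom B2 carries two methyl groups and sits on the ring carbon C6, the one saturated carbon of the five-membered ring, which also bears one hydrogen. One ring neighbour of C6 is C9, which bears one hydrogen and is doubly bonded to C8, also bearing one hydrogen. The other is C1, which bears one hydrogen and is doubly bonded to C4, the ring carbon with the propyl group; C4 and C8 are joined by a single bond. The step drawn here, read from left to right, is a [1,5]-sigmatropic shift of a boryl group around a cyclopentadiene ring. The two sides of this step are mirror images of one molecule, which a drawing without stereo marks does not show: the step is degenerate. The B2-C6 bond breaks and the new B2-C9 bond forms, so that the dimethylboryl group passes from C6 to its ring neighbour C9. C9-C8 and C4-C1 each drop to a single bond, while C6-C1 and C8-C4 each rise to a double bond. New in the product is the saturated ring carbon C9, which bears boron and one hydrogen, while C6 now bears one hydrogen as its sole substituent. Counted from the reactant at its lowest located minimum: electronic energies, gas phase, geometries from B3LYP-D3(BJ)/def2-SVP throughout. +1.0 kcal/mol: by so much this step's barrier moves from M06-2X/def2-TZVP, 3.9 kcal/mol, to ωB97M-V/def2-TZVP, 4.9 kcal/mol. In its class the 92 steps computed alike have a median move of +0.9 kcal/mol; eight of ten moves range from +0.1 kcal/mol to +1.4 kcal/mol: this step lies inside that span. What carries over to a next step computed alike is the barrier at M06-2X/def2-TZVP plus the class's median, with an allowance of 0.8 kcal/mol, as an estimate of the barrier at ωB97M-V/def2-TZVP: it held in eight of ten or more of these steps. Before anything is added, this step's two barriers stand 1.0 kcal/mol apart; with the median added the sum reads 4.8 kcal/mol and misses by 0.1 kcal/mol: within the allowance. This step is not among the 92 steps counted.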